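In `[CH:3]#[C:2][CH2:8][B:6](OC)OC`, boron B6 carries two methoxy groups and the methylene carbon C8, and C8 stands next to the alkyne carbon C2, whose triple bond ends at C3, a carbon with one hydrogen. In `[O:5]=[CH:1]CC(F)F`, the aldehyde carbon C1 carries one hydrogen and a methylene group that leads on to a difluoromethyl group, and O5 is the carbonyl oxygen. The step is drawn as `CO[B:6](OC)[CH2:8][C:2]#[CH:3].FC(F)C[CH:1]=[O:5]>>CO[B:6](OC)[O:5][C@@H:1](CC(F)F)[CH:3]=[C:2]=[CH2:8]`. The step drawn here, read from left to right, is a propargylboration of an aldehyde, in which the far end of the triple bond takes the carbonyl carbon over a ring of six. Two bonds are new on the product side: C3-C1 joins the alkyne end to the carbonyl carbon, and B6-O5 puts boron on the carbonyl oxygen. One bond is gone: C8-B6 breaks, so C8 carries no boron on the right and stands as a terminal methylene group. C2-C8 rises to a double bond. C3-C2 is drawn as a triple bond on the left and as a double bond on the right, which leaves C2 between two double bonds in an allene. O5-C1 drops to a single bond. The product `[CH2:8]=[C:2]=[CH:3][C@H:1](CC(F)F)[O:5][B:6](OC)OC` is a single molecule, a borate ester in which O5 links B6 to C1. C1 is a stereocentre there, drawn with one configuration. Throughout this class two molecules become one; both reaction energies are taken between the separate, relaxed molecules of the two sides, the reactant side's energy being taken off the product side's; the geometries, the harmonic frequencies and the energies all come from one level, B3LYP-D3(BJ)/def2-SVP in the gas phase. This step's reaction energy is -50.7 kcal/mol in electronic energy and -47.3 kcal/mol with zero-point energy: a correction of +3.4 kcal/mol. Zero-point energy is what vibrations hold even at absolute zero; where two molecules join, part of their translation and rotation turns into new vibrations, which add to the product side's zero-point energy. Taking every class together, over 22,029 computed steps in which two molecules become one, none larger than 28 non-hydrogen atoms, the corrections centre on a median of +4.5 kcal/mol, with four in five between +3.4 kcal/mol and +5.6 kcal/mol; where no class is known, add 4.5 kcal/mol to the electronic reaction energy and keep a margin of 1.1 kcal/mol. That margin comes from the classes counted, most of them cycloadditions, and holds less often outside them. Among 34 counted steps of this class the median correction is +3.6 kcal/mol; +3.1 kcal/mol to +4.2 kcal/mol holds four in five; this step lies inside that range. The finer rule puts the reaction energy with zero-point energy of a further step of the class at its electronic reaction energy plus 3.6 kcal/mol, margin 0.6 kcal/mol, as far as that range reaches from the median; both margins are on the correction between the two kinds of energy, neither on the level's own error. For this step the count of molecules alone leads to -46.2 kcal/mol, the calculation to -47.3 kcal/mol: a gap of 1.1 kcal/mol, inside the count's margin of 1.1 kcal/mol. The class's rule, worked likewise: -50.7 kcal/mol plus 3.6 kcal/mol gives -47.1 kcal/mol, 0.2 kcal/mol from the computed -47.3 kcal/mol, inside the class's margin of 0.6 kcal/mol; here the class's rule comes nearer.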